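Take the structures and read what sits at the reacting atoms: `COc1cccc([C:9](=[O:4])/[CH:1]=[C:8](/C)[O:2][CH:6]=O)c1>>COc1cccc(/[C:9]([O:4][CH:6]=O)=[CH:1]/[C:8](C)=[O:2])c1`. The step drawn here, read from left to right, is a 1,5-shift of an acyl group between the two oxygens of an enol ester of a 1,3-dicarbonyl compound.

On the left, what does C9 carry? It carries a phenyl ring with a methoxy group meta to the chain, and it is double-bonded to O4. C9 is therefore a ketone carbon. Next to it stands C1, an alkene carbon with one hydrogen, double-bonded to C8. And what does C8 carry? It carries a methyl group and O2, the enol oxygen. O2 links C8 to C6, the carbon of the formyl group. C6 bears one hydrogen and a doubly bonded oxygen of its own. You now have two oxygens to watch, O2 and O4, with three carbons between them: C9, C1 and C8.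

Which bonds change? Two bonds are involved at C6: O4-C6 forms and O2-C6 breaks. Now look along the chain between the two oxygens. C9-C1 rises to a double bond, and C8-O2 rises to a double bond. O4-C9 drops to a single bond, and C1-C8 drops to a single bond.

What about the rest of the molecule? The methoxy group, the phenyl ring and the methyl group appear on both sides as drawn. The formyl group keeps its hydrogen and its own doubly bonded oxygen, and C1 keeps its hydrogen.

What is new in the product? It is again an enol ester, now with the formyl group on O4 beside the phenyl ring, and with a methyl ketone at C8.

In this class one molecule passes through the saddle point; level, geometries and harmonic frequencies: B3LYP-D3(BJ)/def2-SVP, gas phase; both barriers count from the reactant at its lowest located minimum. Zero-point energy is what a molecule's vibrations keep at absolute zero; a barrier takes in its change from starting point to saddle point. The barrier goes from 11.2 kcal/mol in electronic energy to 10.8 kcal/mol with zero-point energy: by -0.4 kcal/mol. Four in five of 213 counted reactions of the class show a correction from -0.9 kcal/mol to -0.3 kcal/mol, median -0.5 kcal/mol. Taking 0.5 kcal/mol off the electronic barrier of each of these reactions gave the one with zero-point energy to within 0.4 kcal/mol in at least four cases in five: the margin to keep. What the median correction gives here, 10.7 kcal/mol, misses the computed 10.8 kcal/mol by 0.1 kcal/mol: inside the margin.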